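Bonds to make and break, reading `C=C[N:2]=[N+:4]=[N-:9].C[C:6](C)=[CH2:8]>>C=C[N:2]1[N:4]=[N:9][CH2:8][C:6]1(C)C`: N2-C6 forms and N9-C8 forms. The step drawn here, read from left to right, is a 1,3-dipolar cycloaddition of an azide to an alkene.

Left side, two molecules. The azide `C=C[N:2]=[N+:4]=[N-:9]` is a chain of three nitrogens, N2, N4 and N9, drawn with a formal plus on N4 and a formal minus on N9, and N2 carries a vinyl group. The alkene `[CH2:8]=[C:6](C)C` is isobutene, its double bond running between C6 and C8. Right side, one molecule: the product `C=C[N:2]1[N:4]=[N:9][CH2:8][C:6]1(C)C`, a five-membered ring of three nitrogens and two carbons, drawn with no formal charges. Nothing comes apart completely here; what goes is one bond out of each of two double bonds. N2-N4 drops to a single bond. C6-C8 drops to a single bond. Worth noting for later: C6, the carbon that N2 bonds to, carries two methyl groups, and C8, the partner of N9, is the methylene end.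

Both reaction energies are taken between the separate, relaxed molecules of the two sides, the reactant side's energy being taken off the product side's; everything here is at B3LYP-D3(BJ)/def2-SVP in the gas phase, the geometries and harmonic frequencies too; the class is one in which two molecules become one. For this step the calculation gives a reaction energy of -28.4 kcal/mol in electronic energy and of -24.3 kcal/mol with zero-point energy: its correction is +4.1 kcal/mol. Every vibration keeps some energy even at absolute zero, its zero-point energy; where two molecules join, part of their translation and rotation turns into new vibrations, which add to the product side's zero-point energy. Over 22,029 computed steps of every class in which two molecules become one (up to 28 non-hydrogen atoms), +4.5 kcal/mol is the median correction, and from +3.4 kcal/mol to +5.6 kcal/mol lie four in five; so a step of no known class is estimated by its electronic reaction energy plus 4.5 kcal/mol, with 1.1 kcal/mol as the margin. That count is mostly of cycloadditions, though, and a whole class of any kind can lie outside its margin. For the 636 steps counted in this class alone the correction has a median of +4.0 kcal/mol and spans +3.6 kcal/mol to +4.5 kcal/mol in four cases of five; this step lies inside that range. The reaction energy with zero-point energy of a further step of this class is estimated by its electronic reaction energy plus 4.0 kcal/mol, the margin being 0.5 kcal/mol, that range's farthest reach from its median; the two margins come from how far the corrections scatter; the error of the level itself is in neither. For this step the count of molecules alone leads to -23.9 kcal/mol, the calculation to -24.3 kcal/mol: a gap of 0.4 kcal/mol, inside the count's margin of 1.1 kcal/mol. The class's rule yields -28.4 kcal/mol plus 4.0 kcal/mol, that is -24.4 kcal/mol, and leaves 0.1 kcal/mol to the computed -24.3 kcal/mol: inside the class's margin of 0.5 kcal/mol; of the two the class's rule lands nearer.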